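`CC[N:9]=[N+:8]=[N-:6].FC(F)(F)Oc1ccc([C:5]#[N:4])cc1`

Two bonds have to be made here, N9-C5 and N6-N4, and as drawn no bond has to break: `CC[N:9]=[N+:8]=[N-:6].FC(F)(F)Oc1ccc([C:5]#[N:4])cc1>>CC[n:9]1[n:8][n:6][n:4][c:5]1-c1ccc(OC(F)(F)F)cc1`. The step drawn here, read from left to right, is a 1,3-dipolar cycloaddition of an organic azide to a cyano group. Take none of this on trust; each label can be checked against the drawing, one atom at a time. In the azide `CC[N:9]=[N+:8]=[N-:6]`, N9 carries the ethyl group and is bonded to N8, and N8 is bonded to N6, a chain of three nitrogens with formal charges on N8 and N6. N6 has no neighbour but N8. In `[N:4]#[C:5]c1ccc(OC(F)(F)F)cc1`, C5 carries the aryl ring, which bears the trifluoromethoxy group at the para position, and C5 is triply bonded to N4. N4 has no neighbour but C5. The labels pair N9 with C5 and N6 with N4, never N9 with N4. In the product `CC[n:9]1[n:8][n:6][n:4][c:5]1-c1ccc(OC(F)(F)F)cc1`, N9 is joined to C5 and N6 to N4, so a ring closes. That drawn ring holds five atoms: N9, N8, N6, N4 and C5. N9 still carries the ethyl group, and C5 still carries the aryl ring. The links N9-N8, N8-N6 and C5-N4 all stay in the ring as bonds.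

Fixed terms come ahead of any number: what follows is electronic energy at B3LYP-D3(BJ)/def2-SVP in the gas phase, with each barrier counted from the complex of the two partners, wherever nothing else is named. Likewise, by bond order is meant the Wiberg bond order in the IAO basis, by charge the IAO charge.

How far apart do N9 and C5 stand on the path, and N6 and N4? The point at 23% of the stretch of the path in which the bonds change has an electronic energy at B3LYP-D3(BJ)/def2-SVP in the gas phase of 22.1 kcal/mol above the complex of the two partners, with 2.14 Å for N9-C5 (bond order 0.20), 2.28 Å for N6-N4 (0.16). Where, then, does the transition state lie? The transition state lies at 40% of the stretch of the path in which the bonds change. How high does that transition state stand at each of two levels? The calculation gives a barrier of 25.9 kcal/mol in electronic energy above the complex of the two partners at B3LYP-D3(BJ)/def2-SVP in the gas phase, and beside it stands a barrier of 28.5 kcal/mol in electronic energy above the complex of the two partners at ωB97M-V/def2-TZVP//B3LYP-D3(BJ)/def2-SVP in the gas phase. Is that transition state early or late, and by what measure? Early or late is judged here by the bond orders: on average the two forming bonds have come 30% of their way at the transition state (early under 40%, late over 60%), which makes it early; the place on the way, in per cent of the stretch, is a second measure. Along the path the bonds change in one stage.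

Beyond the transition state, what has become of the contacts N9-C5 and N6-N4, and can either yet pass for a finished bond? The point at 75% of the stretch of the path in which the bonds change has an electronic energy at B3LYP-D3(BJ)/def2-SVP in the gas phase of 4.8 kcal/mol above the complex of the two partners, with 1.52 Å for N9-C5 (bond order 0.97), 1.77 Å for N6-N4 (0.86). The point at 75% of that stretch is not the path's end: its energy stands 31.1 kcal/mol above the minimum at the product end of the path. The calculation assigns the step a -26.3 kcal/mol reaction energy in electronic energy between the minima at the two ends of the path at B3LYP-D3(BJ)/def2-SVP in the gas phase.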